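`COC[N:3]=[N+:8]=[N-:5].FC(F)(F)OC[C:4]#[CH:9]>>COC[n:3]1[n:8][n:5][cH:9][c:4]1COC(F)(F)F`

`COC[N:3]=[N+:8]=[N-:5].FC(F)(F)C[C:4]#[CH:9]>>COC[n:3]1[n:8][n:5][cH:9][c:4]1CC(F)(F)F`

The pair shown is made of two reactions of a single class: from left to right as drawn, a 1,3-dipolar cycloaddition of an azide to an alkyne each time.

Both reactions use the same azide, methoxymethyl azide, with N3 on the methylene of the methoxymethyl chain, N8 in the middle of the azide and N5 at its open end. Each left-hand side also holds a terminal alkyne, in which C9 carries the hydrogen and C4 carries a methylene. Each right-hand side is one molecule, with a five-membered triazole ring made of N3, N8, N5, C9 and C4. Two bonds are new there, N3-C4 and N5-C9. The drawing shows no atom pair parted: N3 stays bonded to N8, N8 to N5 and C4 to C9. The triple bond of the alkyne is gone, and C4-C9 stands as a ring bond. The one change between the reactions is the group on the methylene at C4: the trifluoromethoxy member has a trifluoromethoxy group there, attached through its oxygen, and the trifluoromethyl member has a trifluoromethyl group, attached through its carbon. In both members that methylene separates the group from C4, on the left-hand side and on the right-hand side alike, so the group sits further off from the atoms whose bonds change. On the right-hand side, C4 is the ring carbon next to N3.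

A reaction energy is, for both members, the difference between the separate, relaxed molecules of the two sides, left-hand side subtracted from right-hand side; two reaction energies within 1.0 kcal/mol of each other are too close to call; otherwise the more negative one is named as the lower; the level B3LYP-D3(BJ)/def2-SVP and the gas phase are common to the four reaction energies; the four numbers rest on the structures optimised at B3LYP-D3(BJ)/def2-SVP, on which the harmonic frequencies are computed at the same level; each free energy is that of ideal gases at 1 atm and 298.15 K; two molecules end as one in both reactions: translation and rotation are given up for vibration, a loss of entropy that the free energy counts and the electronic energy does not.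

The trifluoromethoxy member has a reaction energy of -77.9 kcal/mol in electronic energy, the trifluoromethyl member one of -77.4 kcal/mol: too close to call, the difference being 0.5 kcal/mol.

In free energy, -59.7 kcal/mol is computed as the reaction energy of the trifluoromethoxy member, -58.6 kcal/mol as that of the trifluoromethyl member; the difference comes to 1.1 kcal/mol, and the lower value belongs to the trifluoromethoxy member.

The difference, the trifluoromethyl member's reaction energy less the trifluoromethoxy member's, is itself a reaction energy: that of a formal exchange, the trifluoromethyl member's reaction run forwards and the trifluoromethoxy member's run backwards.

The trifluoromethoxy member's reaction energy shifts by +18.2 kcal/mol between electronic energy and free energy; the trifluoromethyl member's shifts by +18.8 kcal/mol; the difference was +0.5 kcal/mol and becomes +1.1 kcal/mol: a change of 0.6 kcal/mol.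

From 327 reactions of this class 420 pairs were formed and counted: the median shift of a reaction energy is 18.2 kcal/mol in size, the median change of a difference 0.4 kcal/mol; eight in ten differences change by 0.8 kcal/mol or less; 264 pairs can be ranked in electronic energy, and in free energy the ranking is unchanged in 225, reversed in none and lost, as too close, in 39; this pair was itself counted.

Looking ahead to the next pair of this class, no correction is applied: the difference in electronic energy is taken over in free energy, and eight times out of ten that misses by 0.8 kcal/mol or less; the ranking is kept in 225 of 264 ranked pairs; for a single reaction energy the median shift is 18.2 kcal/mol, two times the difference's 0.4 kcal/mol or more; the accuracy of the harmonic treatment is not what these counts test.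

Carried over unchanged, this pair's difference would be off by 0.6 kcal/mol, within the 0.8 kcal/mol allowed; in electronic energy no lower member can be named, while in free energy the trifluoromethoxy member lies lower.

How often such an estimate holds was counted on some computed cases of the class; for further cases it may hold less often.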